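What can be read off before any energy is asked for? The reaction as drawn is `c1ccc(-c2cc[n:9]cc2)cc1.[CH2:8]1[O:1][O:2]1>>c1ccc(-c2cc[n+:9]([O-:1])cc2)cc1.[CH2:8]=[O:2]`. N9 is the nitrogen of a six-membered ring, and its only neighbours are two ring carbons; no group stands on N9 itself. The phenyl group sits on the ring carbon para to N9. In the other reactant, C8 is a methylene carbon in a three-membered ring, bonded to both O1 and O2, and these two oxygens are bonded to each other.

Which bonds must change? N9-O1 forms, O1-O2 breaks and O1-C8 breaks. O2-C8 rises to a double bond. In the drawn product, N9 carries a formal positive charge and O1 a formal negative charge.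

The step drawn here, read from left to right, is an oxidation of a pyridine at nitrogen to its N-oxide by a dioxirane.

The drawing holds no energy, so what has to be known? How high is the barrier, how much energy separates the two sides, and how far do these numbers differ from level to level? The saddle point and the minima on both sides were optimised at B3LYP-D3(BJ)/def2-SVP, and every other level here is a single point on those structures.

Here the level is B3LYP-D3(BJ)/def2-SVP in the gas phase, energies are told in electronic energy and a barrier is measured from the separated molecules, save where something else is named. For the climb to the saddle point, the calculation gives a barrier of 9.5 kcal/mol at B3LYP-D3(BJ)/def2-SVP in the gas phase, in electronic energy, above the separated molecules. Between the two sides stands a reaction energy of -34.8 kcal/mol at B3LYP-D3(BJ)/def2-SVP in the gas phase, in electronic energy, between the separate, relaxed molecules of the two sides.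

Can one level be taken on trust? A sceptic asks what a change of basis set alone does, and the next level to try is B3LYP-D3(BJ)/def2-TZVP. Its single point yields a barrier of 9.7 kcal/mol at B3LYP-D3(BJ)/def2-TZVP//B3LYP-D3(BJ)/def2-SVP in the gas phase, in electronic energy, above the separated molecules. Beside that stands a reaction energy of -33.2 kcal/mol at B3LYP-D3(BJ)/def2-TZVP//B3LYP-D3(BJ)/def2-SVP in the gas phase, in electronic energy, between the separate, relaxed molecules of the two sides. What is the shift? In electronic energy in the gas phase, the change from B3LYP-D3(BJ)/def2-SVP to B3LYP-D3(BJ)/def2-TZVP//B3LYP-D3(BJ)/def2-SVP moves the barrier, counted from the separated molecules, by 0.2 kcal/mol: the two values count as about the same.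

And with another functional on the same structures? The level to ask now is PBE0-D3(BJ)/def2-SVP. Here the calculation arrives at a barrier of 13.3 kcal/mol at PBE0-D3(BJ)/def2-SVP//B3LYP-D3(BJ)/def2-SVP in the gas phase, in electronic energy, above the separated molecules. For the two sides it has a reaction energy of -33.4 kcal/mol at PBE0-D3(BJ)/def2-SVP//B3LYP-D3(BJ)/def2-SVP in the gas phase, in electronic energy, between the separate, relaxed molecules of the two sides. How large is the shift this time? In electronic energy in the gas phase, the change from B3LYP-D3(BJ)/def2-SVP to PBE0-D3(BJ)/def2-SVP//B3LYP-D3(BJ)/def2-SVP raises the barrier, counted from the separated molecules, by 3.8 kcal/mol.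

Now the question of the basis set comes back. The next single point yields a barrier of 13.9 kcal/mol at PBE0-D3(BJ)/def2-TZVP//B3LYP-D3(BJ)/def2-SVP in the gas phase, in electronic energy, above the separated molecules. Beside that stands a reaction energy of -30.9 kcal/mol at PBE0-D3(BJ)/def2-TZVP//B3LYP-D3(BJ)/def2-SVP in the gas phase, in electronic energy, between the separate, relaxed molecules of the two sides. In electronic energy in the gas phase, the change from B3LYP-D3(BJ)/def2-SVP to PBE0-D3(BJ)/def2-TZVP//B3LYP-D3(BJ)/def2-SVP raises the barrier, counted from the separated molecules, by 4.4 kcal/mol.

One level remains to be checked, ωB97X-D/def2-TZVP. On the same structures it brings a barrier of 19.0 kcal/mol at ωB97X-D/def2-TZVP//B3LYP-D3(BJ)/def2-SVP in the gas phase, in electronic energy, above the separated molecules. For the two sides there is a reaction energy of -29.9 kcal/mol at ωB97X-D/def2-TZVP//B3LYP-D3(BJ)/def2-SVP in the gas phase, in electronic energy, between the separate, relaxed molecules of the two sides. And the shift from the level of the geometry? In electronic energy in the gas phase, the change from B3LYP-D3(BJ)/def2-SVP to ωB97X-D/def2-TZVP//B3LYP-D3(BJ)/def2-SVP raises the barrier, counted from the separated molecules, by 9.5 kcal/mol.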